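`C[C:2]#[CH:1].CCC[S:6][OH:8]>>CCC[S@@:6](/[CH:1]=[CH:2]/C)=[O:8]`

`C[C:2]#[CH:1].C1CCC([S:6][OH:8])C1>>C/[CH:2]=[CH:1]/[S@:6](C1CCCC1)=[O:8]`

Taken from left to right as drawn, the one reaction is a syn addition of a sulfenic acid to an alkyne over five centres, giving the vinyl sulfoxide and so is the other.

Both reactions start from the same alkyne, propyne. C1 is its end carbon, still carrying its own hydrogen, and C2 carries the methyl group. On the left-hand side of each reaction, this alkyne stands beside a sulfenic acid, with S6 bonded to O8 and O8 bonded to H8. On the right-hand side of each stands a single molecule, a vinyl sulfoxide. The bond changes are the same for both. C2-H8 forms and C1-S6 forms, so the hydrogen ends up on C2 and the sulfur on C1. O8-H8 breaks. C2-C1 is drawn triple on the left and double on the right, and the sulfur-oxygen bond is drawn single on the left and double on the right.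

One group changes from one member to the other: the propyl member has a straight propyl chain where the cyclopentyl member has a five-membered carbon ring, joined through one ring carbon. On both sides of each reaction, that group sits directly on S6, an atom whose bonds change.

The reaction energies compared are electronic ones, for the gas phase; either member's reaction energy is a difference between the separate, relaxed molecules of the two sides: right-hand side less left-hand side; which member has the lower, that is the more negative, reaction energy is said only for differences above 1.0 kcal/mol; structures are not part of the comparison: reactants and products are those optimised at B3LYP-D3(BJ)/def2-SVP for both levels.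

Taken at B3LYP-D3(BJ)/def2-SVP, the reaction energy is -25.3 kcal/mol in the propyl member's case and -27.7 kcal/mol in the cyclopentyl member's: a difference of 2.4 kcal/mol, and the cyclopentyl member lies lower.

At ωB97M-V/def2-TZVP, -29.7 kcal/mol is computed as the reaction energy of the propyl member, -30.7 kcal/mol as that of the cyclopentyl member; with a difference of 1.0 kcal/mol no lower member is named.

On paper, the cyclopentyl member's reaction forwards and the propyl member's backwards add up to an exchange, whose energy is the cyclopentyl member's reaction energy less the propyl member's.

From B3LYP-D3(BJ)/def2-SVP to ωB97M-V/def2-TZVP, -4.4 kcal/mol is the shift of the propyl member's reaction energy and -3.0 kcal/mol that of the cyclopentyl member's; the difference was -2.4 kcal/mol and becomes -1.0 kcal/mol: a change of 1.4 kcal/mol.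

Within the class (217 counted pairs from 172 reactions), a pair's difference changes by a median of 0.5 kcal/mol, against 4.4 kcal/mol for a reaction energy alone, both as sizes; in eight pairs out of ten the change is 1.2 kcal/mol or less; a lower member can be named at B3LYP-D3(BJ)/def2-SVP in 144 pairs: at ωB97M-V/def2-TZVP the same member is lower in 124, the other in none, and the call is too close in 20; this pair is part of that count.

On a further pair from this class, the difference at B3LYP-D3(BJ)/def2-SVP is kept as the estimate at ωB97M-V/def2-TZVP, with 1.2 kcal/mol either way covering eight cases out of ten; the ranking is kept in 124 of 144 ranked pairs; single reaction energies are shifted at least twice as much, 4.4 kcal/mol against 0.5 kcal/mol in the median; the accuracy of either level is not what these counts test.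

The rule, applied to this pair, misses by 1.4 kcal/mol, outside the 1.2 kcal/mol allowed; the cyclopentyl member lies lower at B3LYP-D3(BJ)/def2-SVP, while at ωB97M-V/def2-TZVP no lower member can be named.

How often such an estimate holds was counted on some computed cases of the class; for further cases it may hold less often.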